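What does the transition state of the step `CC(=O)[C:9](/[CH:4]=[N:2]/C)=[CH:8]/[O:1][C:3](C)=O>>CC(=O)/[C:9](=[CH:4]/[N:2](C)[C:3](C)=O)[CH:8]=[O:1]` look like, and how much energy does it take to reach it?

On seeing the structures, the forecaster thought of the lone pair of N2 adding to C3 while O1-C3 lengthened. The forecaster pictured a geometry like a tetrahedral adduct at C3 on the way across.

The step drawn here, read from left to right, is a 1,5-shift of an acyl group from oxygen to nitrogen.

Reading the drawing atom by atom settles what has to change. In the reactant, C3 is the carbonyl carbon of an acetyl group, and that group is bonded to O1. O1 is bonded to C8, C8 is double-bonded to C9, C9 is bonded to C4, and C4 is double-bonded to N2, which carries a methyl group. C9 also carries a second acetyl group, and this one stays in place through the step. In the product, N2-C3 forms and O1-C3 breaks. C4-C9 rises to a double bond and C8-O1 rises to a double bond, while N2-C4 drops to a single bond and C9-C8 drops to a single bond. O1 ends as the oxygen of an aldehyde group, with C8 as its carbon, and N2 ends bonded to C3, C4 and its methyl group. No hydrogen moves in the drawing.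

Then the forecaster judged N2 a modest nucleophile. It mistakenly reasoned that the acetyl group on C9 would draw the lone pair of N2 into the conjugated chain and lower its reactivity, though that lone pair in fact lies in the plane of the imine, orthogonal to the π system. Against this, the forecaster argued that the product would gain amide-type conjugation and should lie downhill. It reasoned that O1 should leave well because it would become a carbonyl oxygen. From these opposing points the forecaster inferred a figure for the barrier of a neutral step with no catalyst. The forecaster reasoned that a step releasing energy through a tetrahedral-like arrangement should have a central transition state. It expected both partial bonds to have similar lengths, with N2-C3 somewhat longer than a full single bond and O1-C3 already stretched.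

The energy comes next. What follows is electronic energy at ωB97M-V/def2-TZVP on geometries from B3LYP-D3(BJ)/def2-SVP in the gas phase wherever nothing else is named, with each barrier counted from the minimum at the reactant end of the path. For the climb, the calculation gives a barrier in electronic energy above the minimum at the reactant end of the path at ωB97M-V/def2-TZVP//B3LYP-D3(BJ)/def2-SVP in the gas phase that comes to 7.2 kcal/mol. The blind forecast of 27.0 kcal/mol for the barrier in electronic energy above the minimum at the reactant end of the path at ωB97M-V/def2-TZVP//B3LYP-D3(BJ)/def2-SVP in the gas phase came out 19.8 kcal/mol too high. Across the whole step the calculation arrives at a reaction energy in electronic energy between the minima at the two ends of the path at ωB97M-V/def2-TZVP//B3LYP-D3(BJ)/def2-SVP in the gas phase that comes to -5.6 kcal/mol.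

The geometry of the crossing point answers the question of the two partial bonds. The forming bond ends as N2-C3 at 1.46 Å at the product end of the path, and the optimised saddle point has N2-C3 at 1.90 Å at the transition state. The forecast of 1.85 Å for N2-C3 came out 0.05 Å too short, which counts as a hit. The breaking bond starts as O1-C3 at 1.40 Å at the reactant end of the path, and the same saddle point has O1-C3 at 1.58 Å at the transition state. The forecast of 1.80 Å for O1-C3 came out 0.22 Å too long.

The electronic structure of that point comes last. The charges are IAO charges and the bond orders are of Wiberg's kind, in the IAO basis, at B3LYP-D3(BJ)/def2-SVP. The two bonds that the drawing changes carry a bond order of 0.42 for N2-C3 at the transition state and a bond order of 0.65 for O1-C3. The nitrogen end of the chain has a bond order of 1.72 for N2-C4 and a bond order of 1.15 for C4-C9. The oxygen end of the chain has a bond order of 1.48 for C9-C8 and a bond order of 1.30 for C8-O1.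

Along the climb the path leads from N2 with a charge of -0.27 e at the reactant end of the path to N2 with a charge of -0.18 e at the transition state. It leads from C3 with a charge of 0.55 e at the reactant end of the path to C3 with a charge of 0.51 e at the transition state. At the oxygen it leads from O1 with a charge of -0.32 e at the reactant end of the path to O1 with a charge of -0.34 e at the transition state.

How far the step has come at the crossing point can now be stated. N2-C3 stands at 43% of its change in bond order, and O1-C3 stands at 33% of its change in bond order. On average the two forming and breaking bonds stand at 38% of their change in bond order. The blind forecast that the transition state would be central does not hold: the transition state is early.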